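`[CH2:2](C(c1ccccc1)c1ccccc1)[C:5]([N:4]1[CH2:3]CC(=C[CH2:6]1)c1ccc(Cl)cc1)=[O:1]`

Start with C5-N4, the bond that turns in this molecule: `[CH2:2](C(c1ccccc1)c1ccccc1)[C:5]([N:4]1[CH2:3]CC(=C[CH2:6]1)c1ccc(Cl)cc1)=[O:1]`. What happens here is a rotation around the carbon-nitrogen bond in a tertiary amide. What hangs on each end of that bond? At the carbonyl end, C5 carries O1 and C2, and C2 leads on to a diphenylmethyl group. At the other end, N4 sits in a ring and carries the ring carbons C3 and C6, both methylene groups. Are those ring carbons alike? Look along the ring and you find they differ: C6 is bonded to the alkene carbon bearing hydrogen, while C3 is bonded to a further methylene group, and that group leads to the alkene carbon bearing the chlorophenyl group. The drawing leaves some questions open for you. The energies and coordinates come from the neural network potential OrbMol v2. Which ring carbon faces O1? In the form it leaves C3 stands on the side of O1, and in the form it reaches C6 does. How do the angles carry that exchange? The dihedral angle O1-C5-N4-C6 reads 57° at the transition state, against about -175° in the form it leaves and about -5° in the form it reaches. The torsion angle O1-C5-N4-C3 goes from about -20° in the form it leaves to -66° in the transition structure and to about 180° in the form it reaches. At the transition state both groups on N4 lean toward O1, one on each face of the carbonyl plane. What does N4 do along the way? At the saddle point the total of the bond angles around N4 comes to about 330°; it is 355° in the form it leaves and 360° in the form it reaches. And what about the bonds at C5? C5-N4 passes from 1.37 Å through 1.44 Å in the transition state to 1.36 Å. C5-O1 passes from 1.22 Å through 1.20 Å at the saddle to 1.22 Å. At the transition state C5-C2 comes to 1.51 Å; it is 1.52 Å in the form it leaves and 1.52 Å in the form it reaches. OrbMol v2 mimics ωB97M-V/def2-TZVPD. Now you can ask what the turn costs. The scale is gas-phase electronic energy, from the first minimum. The path from the form it leaves crosses a saddle point 15.5 kcal/mol above the start. The path was traced from one initial conformer. The second minimum sits 3.1 kcal/mol above the first. Your map also holds a barrier of 12.4 kcal/mol for the way back. Keep one boundary of this walk in mind. Just one of the two paths over the top was followed.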